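The case discussed here joins two small nitrogen compounds, and the groups on the reacting atoms can be read directly from the structures. In `C=[CH:4][NH:9]C`, N9 carries a methyl group and a hydrogen and is bonded to C4, the inner carbon of a vinyl group. In `[H]/[N:5]=[CH:7]\C(=C)C`, N5 carries a hydrogen and is doubly bonded to C7, and C7 carries a hydrogen and an isopropenyl group. The reaction as drawn is `C=[CH:4][NH:9]C.[H]/[N:5]=[CH:7]\C(=C)C>>C=C(C)[CH:7]([NH:5][CH:4]=C)[NH:9]C`.

Read across the arrow, N9-C7 forms, N5-C4 forms, N9-C4 breaks, and C7-N5 drops to a single bond. The atoms N9, C7, N5 and C4 are the reacting atoms, and they make up a ring of four atoms at the transition state. In the drawn product, C7 bears both nitrogens and the isopropenyl group, and the vinyl unit sits on N5. Both nitrogens keep their hydrogens in the drawing.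

From the structures alone, one would expect N9 to be the nucleophile and C7 the electrophile. The forecaster reasoned that N9 should reach for C7 first and push the electrons of the double bond onto N5. It reasoned that N9 would then take on positive character and that N9-C4 would grow weak. The attack of N5 on C4 should then expel N9 from C4. On this picture, N9-C7 should change before N9-C4. The forecaster concluded that one transition state would lead into a path in two stages, the addition of N9 and then the transfer of the vinyl group. The forecaster judged that this transition state would stand central along the overall change. The forecaster assumed that the four-center arrangement and the separation of charge would set the height of the barrier.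

The calculation can now be followed along the path. For its energies, barriers are counted from the complex of the two partners; unless something else is named they are given in electronic energy, in the gas phase, at B3LYP-D3(BJ)/def2-SVP. For the bonds, by bond order is meant the Wiberg bond order in the IAO basis.

Three distances within the ring are the thing to look at here: 3% into the stretch of the path in which the bonds change, the electronic energy at B3LYP-D3(BJ)/def2-SVP in the gas phase stands at 17.1 kcal/mol above the complex of the two partners; N9-C7 is 2.30 Å long (bond order 0.08), N5-C4 is 2.52 Å long (0.03), N9-C4 is 1.39 Å long (1.10).

Where does the transition state lie on this stretch? The transition state lies at 53% of the stretch of the path in which the bonds change. What do the same three bonds look like there? 53% into the stretch of the path in which the bonds change, the electronic energy at B3LYP-D3(BJ)/def2-SVP in the gas phase stands at 59.2 kcal/mol above the complex of the two partners; N9-C7 is 1.61 Å long (bond order 0.75), N5-C4 is 1.82 Å long (0.55), N9-C4 is 1.54 Å long (0.84).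

The climb to this point comes out as a barrier of 59.2 kcal/mol in electronic energy above the complex of the two partners at B3LYP-D3(BJ)/def2-SVP in the gas phase. Beside it stands a barrier of 57.1 kcal/mol in electronic energy above the complex of the two partners at ωB97M-V/def2-TZVP//B3LYP-D3(BJ)/def2-SVP in the gas phase. The blind forecast of 38.0 kcal/mol for the barrier in electronic energy above the complex of the two partners at B3LYP-D3(BJ)/def2-SVP in the gas phase lies 21.2 kcal/mol under the calculated value. On the place of the saddle point along the stretch, the blind forecast that the transition state would be central holds: judged by how far the bond changes have come, the transition state is central.

Do the bonds change in one movement or one after the other? The place where each bond change reaches its midpoint is the thing to compare. N9-C7 is half changed at 38% of the stretch of the path in which the bonds change, and N5-C4 is half changed at 55% of that stretch. N9-C4 is half changed at 69% of that stretch. N9-C7 is further along than N9-C4 at the transition state, and at the transition state, N5-C4 is further along than N9-C4. Concerning the sequence, the blind forecast that N9-C7 would change before N9-C4 along the path holds: along the path N9-C7 changes before N9-C4. The forecast that the path would run in two stages does not hold: the path runs in one stage.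

The same four atoms can be inspected once more toward the close of the stretch: 99% into the stretch of the path in which the bonds change, the electronic energy at B3LYP-D3(BJ)/def2-SVP in the gas phase stands at 22.9 kcal/mol above the complex of the two partners; N9-C7 is 1.44 Å long (bond order 0.99), N5-C4 is 1.44 Å long (1.04), N9-C4 is 2.17 Å long (0.09). The point at 99% of that stretch is not the path's end: its energy stands 31.6 kcal/mol above the minimum at the product end of the path. The whole step has a reaction energy in electronic energy between the minima at the two ends of the path at B3LYP-D3(BJ)/def2-SVP in the gas phase that comes to -8.7 kcal/mol.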